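`C=[N:5][CH2:7][N:3](C)[CH3:2]`

A: Start with the ring in which the bonds change: C2, N3, C7 and N5, four atoms at the transition state. The reactant is `C=[N:5][CH2:7][N:3](C)[CH3:2]`. N3 carries two methyl groups, one of them C2, and is joined through the methylene C7 to the imine nitrogen N5.

B: And the whole reaction, as drawn?

A: `C=[N:5][CH2:7][N:3](C)[CH3:2]>>C[N:3]=[CH2:7].C=[N:5][CH3:2]`. The methyl carbon C2 leaves N3 and ends on N5, so C2-N3 breaks and C2-N5 forms. The methylene link to the imine nitrogen, C7-N5, breaks. C7-N3 rises to a double bond. Out come two molecules of the same imine, `C=NC`.

B: One bond forms and two break, then, inside a ring of four atoms. What is open for me: where on the path does the transition state lie, how high is it, and does the methyl transfer run alongside the cleavage at C7 or apart from it?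

A: Those are my questions too. Two conventions are needed. On bonding, bond orders are Wiberg bond orders in the IAO basis. On energies, barriers are counted from the minimum at the reactant end of the path; unless something else is named they are given in electronic energy, in the gas phase, at B3LYP-D3(BJ)/def2-SVP.

B: Then walk the path from the reactant end. Where do the methyl carbon and its two nitrogens stand at the start of the stretch, and what is the methylene link doing there?

A: In the calculation, 2% into the stretch of the path in which the bonds change, the electronic energy at B3LYP-D3(BJ)/def2-SVP in the gas phase stands at 52.4 kcal/mol above the minimum at the reactant end of the path; C2-N5 is 2.30 Å long (bond order 0.07), C2-N3 is 1.87 Å long (0.88), C7-N5 is 1.44 Å long (1.00).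

B: Next I look for the top. Where is it?

A: The computed path says that the transition state lies at 27% of the stretch of the path in which the bonds change. By the measure of bond change, judged by how far the bond changes have come, the transition state is early.

B: And the three bonds at that place? I want the methyl carbon between N3 and N5, and the link C7-N5 beside them.

A: There, 27% into the stretch of the path in which the bonds change, the electronic energy at B3LYP-D3(BJ)/def2-SVP in the gas phase stands at 82.5 kcal/mol above the minimum at the reactant end of the path; C2-N5 is 1.99 Å long (bond order 0.48), C2-N3 is 2.21 Å long (0.42), C7-N5 is 1.48 Å long (0.93).

B: How do the methyl bonds stand against the methylene link at that point?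

A: For the breaking pair, at the transition state, C7-N5 is less advanced than C2-N3. For the new bond, C2-N5 is further along than C7-N5 at the transition state.

B: That is the saddle point alone. What about the sequence over the whole path?

A: As for the sequence, along the path C7-N5 lags behind C2-N5. Likewise, along the path C7-N5 lags behind C2-N3.

B: Is there a resting place between the transfer and the cleavage?

A: On the shape, the path runs in two stages through a single transition state, with no minimum between them.

B: Now the height. What does the reaction have to pay?

A: The optimised saddle point gives a barrier in electronic energy above the minimum at the reactant end of the path at B3LYP-D3(BJ)/def2-SVP in the gas phase that comes to 82.5 kcal/mol. A single-point energy on the same geometries gives a barrier in electronic energy above the minimum at the reactant end of the path at ωB97M-V/def2-TZVP//B3LYP-D3(BJ)/def2-SVP in the gas phase that comes to 87.5 kcal/mol.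

B: Then the far end. What remains between C7 and N5 there, and where is the methyl group?

A: At the product end of the stretch, 100% into the stretch of the path in which the bonds change, the electronic energy at B3LYP-D3(BJ)/def2-SVP in the gas phase stands at 27.7 kcal/mol above the minimum at the reactant end of the path; C2-N5 is 1.45 Å long (bond order 1.02), C2-N3 is 2.82 Å long (0.01), C7-N5 is 2.22 Å long (0.14).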